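`CC(=O)OC[C@:5]1(C(F)(F)F)[CH2:9][C:6](=O)[O:2]1>>CC(=O)OC[C:5](C(F)(F)F)=[O:2].O=[C:6]=[CH2:9]`

`O=[C:6]1[CH2:9][C@@:5](c2cccnc2)(C(F)(F)F)[O:2]1>>O=[C:6]=[CH2:9].FC(F)(F)[C:5](c1cccnc1)=[O:2]`

The pair shown is made of two reactions of a single class: from left to right as drawn, a [2+2] cycloreversion of a beta-lactone to a ketene and a carbonyl compound each time.

One group differs between the two structures: the group on C5 is acetoxymethyl in the acetoxymethyl member and 3-pyridyl in the 3-pyridyl member. The left-hand side of each reaction holds one molecule, a beta-lactone with a four-membered ring. That ring runs through C5, C9, C6 and O2 and closes back on C5. C6 also carries a carbonyl oxygen, and C5 carries a trifluoromethyl group beside the group that differs. The right-hand side holds two separate molecules: the ketene, which contains C9 and C6, and a carbonyl compound, which contains C5 and O2. In both reactions, two bonds break: C9-C5 and O2-C6. The ring is gone. C9-C6, drawn single on the left-hand side, rises to a double bond, and C5-O2 rises to a double bond as well. The right-hand side has no bond between atoms that were unbonded on the left-hand side. The group that differs sits directly on C5, an atom whose bonds change, on both sides. On the left-hand side, C5 is a ring carbon; on the right-hand side, it is the carbonyl carbon. The acetoxymethyl group is attached through its methylene carbon, the 3-pyridyl group through a ring carbon. The ketene is the same molecule in both reactions and carries neither group.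

The structures of reactants and products were optimised once, in the gas phase, and both media use them; the reaction energies compared are electronic ones, from the single level B3LYP-D3(BJ)/def2-SVP; two reaction energies within 1.0 kcal/mol of each other are too close to call; otherwise the more negative one is named as the lower; a reaction energy is, for both members, the difference between the separate, relaxed molecules of the two sides, left-hand side subtracted from right-hand side.

For the reaction energy in the gas phase the calculation returns 36.4 kcal/mol for the acetoxymethyl member and 31.2 kcal/mol for the 3-pyridyl member: a difference of 5.2 kcal/mol, and the 3-pyridyl member lies lower.

The acetoxymethyl member has a reaction energy of 35.6 kcal/mol in a conductor-like polarizable continuum model of acetonitrile, the 3-pyridyl member one of 32.0 kcal/mol: the 3-pyridyl member is lower in reaction energy by 3.6 kcal/mol.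

The 3-pyridyl member's reaction energy less the acetoxymethyl member's equals the energy of an exchange on paper, in which the 3-pyridyl member's reaction runs forwards and the acetoxymethyl member's backwards.

On going from the gas phase to the conductor-like model of acetonitrile the reaction energy of the acetoxymethyl member shifts by -0.8 kcal/mol, the one of the 3-pyridyl member by +0.8 kcal/mol: the difference goes from -5.2 kcal/mol to -3.6 kcal/mol, a change of 1.6 kcal/mol.

For this class the count runs over 170 pairs, which draw on 138 reactions: signs aside, the median is 0.4 kcal/mol for a reaction energy's shift and 0.5 kcal/mol for a difference's change, and 1.0 kcal/mol bounds the change in eight pairs out of ten; a lower member can be named in the gas phase in 136 pairs: in the conductor-like model of acetonitrile the same member is lower in 129, the other in none, and the call is too close in 7; this pair is part of that count.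

On a further pair from this class, no correction is applied: the difference in the gas phase is taken over in the conductor-like model of acetonitrile, and eight times out of ten that misses by 1.0 kcal/mol or less; of the 136 ranked pairs the ranking survives in 129; single reaction energies are shifted no more than differences in this class: 0.4 kcal/mol against 0.5 kcal/mol in the median; the 1.0 kcal/mol reflects how the differences scatter, not how accurate the continuum model is.

In this pair the difference changes by 1.6 kcal/mol, outside the rule's 1.0 kcal/mol; and the 3-pyridyl member keeps the lower reaction energy from the gas phase to the conductor-like model of acetonitrile.

How often such an estimate holds was counted on some computed cases of the class; for further cases it may hold less often.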